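The groups on the reacting atoms can be read from the drawing `CO[C:8](=[O:5])[CH-:6][N+:9]#[C:4]C(C)C>>CO[c:8]1[o:5][c:4](C(C)C)[n:9][cH:6]1`: an isopropyl group sits on C4, and C8, the carbonyl carbon of an ester group, carries O5 and a methoxy group and is joined to C6. The step drawn here, read from left to right, is a ring closure of a C-acyl nitrile ylide to an oxazole. The reactant is one open-chain molecule with two formal charges: C6, which holds one hydrogen and stands between C8 and N9, bears the negative charge, and N9 bears the positive charge. N9 is joined to C4 by a triple bond, and O5 is doubly bonded to C8. The one new bond in the drawing is C4-O5, between the carbonyl oxygen and the carbon that bears the isopropyl group. C8-O5 drops to a single bond, C4-N9 drops to a double bond, and C6-C8 rises to a double bond. The product `CO[c:8]1[cH:6][n:9][c:4](C(C)C)[o:5]1` is a neutral oxazole, a five-membered ring of O5, C4, N9, C6 and C8, in which O5 now bridges C4 and C8. Counted from the reactant at its lowest located minimum: electronic energies, gas phase, geometries from B3LYP-D3(BJ)/def2-SVP throughout. At B3LYP/def2-SVP this step's barrier is 8.2 kcal/mol, at B3LYP-D3(BJ)/def2-SVP 7.1 kcal/mol: a move by -1.1 kcal/mol. The moves of 53 steps computed alike in its class have the median -0.8 kcal/mol; eight of ten moves range from -1.3 kcal/mol to -0.2 kcal/mol: this step lies inside that span. The rule to carry over to a next step of this class computed alike: barrier at B3LYP/def2-SVP plus the class's median gives the barrier at B3LYP-D3(BJ)/def2-SVP, within 0.6 kcal/mol for eight of ten or more of the steps counted. Before anything is added, this step's two barriers stand 1.1 kcal/mol apart; adding the median gives 7.4 kcal/mol and leaves 0.3 kcal/mol: within the allowance. The 53 steps counted include this step.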